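Look at the two partners in `COC(=O)C[N+:4](=[CH2:6])[O-:2].NC(=O)[CH:5]=[CH2:7]>>COC(=O)C[N:4]1[CH2:6][C@@H:5](C(N)=O)[CH2:7][O:2]1` and start with what sits on the reacting atoms. N4 carries a formal plus charge, and O2, bonded to it, carries a formal minus. N4 also bears a methylene group that leads to a methyl ester. C6, double-bonded to N4, is a bare methylene end. In the other partner, C5 holds the carbamoyl group and one hydrogen, and it is double-bonded to C7, another bare methylene end.

As drawn, from left to right, this step is a 1,3-dipolar cycloaddition of a nitrone to an alkene.

Two bonds form, C6-C5 and O2-C7. C6-N4 drops to a single bond, and so does C5-C7. The product has a ring of five atoms, N4, C6, C5, C7 and O2, with the carbamoyl group on C5 and the ester arm on N4. The transition state between the two ends is the exo one, with the amide carbonyl group s-trans to the C5-C7 double bond.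

The forecaster reasoned, mistakenly, that joining C6 to C5 would give the electronically less favoured orientation, though this one pairs the nitrone's nucleophilic end, O2, with the alkene's electrophilic end, C7. It argued, also mistakenly, that the orbital match would be reversed here, when in fact the nitrone's larger HOMO coefficient, on O2, meets the alkene's larger LUMO coefficient, on C7. On that basis it expected a barrier somewhat above that of the other orientation. The unsubstituted nitrone carbon should keep the step accessible. The forecaster argued that the ester arm on N4 would weaken the nitrone as a nucleophile and add a little to the barrier. For the overall energy, one would expect two pi bonds to be traded for two sigma bonds. The forecaster reasoned that the conjugation of the alkene with the amide would be lost at some cost. Even so, the step should run strongly downhill.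

That leaves the height of the step. For the numbers, unless the sentence names something else, read every energy as electronic energy at ωB97M-V/def2-TZVP on geometries from B3LYP-D3(BJ)/def2-SVP in the gas phase and every barrier as measured from the separated molecules. The calculation gives a barrier of 8.8 kcal/mol above the separated molecules, in electronic energy at ωB97M-V/def2-TZVP//B3LYP-D3(BJ)/def2-SVP in the gas phase. The blind forecast of 17.0 kcal/mol for the barrier in electronic energy above the separated molecules at ωB97M-V/def2-TZVP//B3LYP-D3(BJ)/def2-SVP in the gas phase turned out 8.2 kcal/mol too high.

The same geometries can be scored with other methods. Side by side, the barrier in electronic energy above the separated molecules in the gas phase, always with the saddle point and the minima on both sides as optimised at B3LYP-D3(BJ)/def2-SVP, comes to 3.2 kcal/mol at B3LYP-D3(BJ)/def2-SVP, 6.3 kcal/mol at PBE0-D3(BJ)/def2-TZVP, 6.1 kcal/mol at ωB97X-D/def2-SVP and 8.8 kcal/mol at ωB97M-V/def2-TZVP. Two of those figures can be set against the method that made the geometries. Going from B3LYP-D3(BJ)/def2-SVP to PBE0-D3(BJ)/def2-TZVP//B3LYP-D3(BJ)/def2-SVP, in electronic energy in the gas phase, raises the barrier, counted from the separated molecules, by 3.1 kcal/mol. Going from B3LYP-D3(BJ)/def2-SVP to ωB97X-D/def2-SVP//B3LYP-D3(BJ)/def2-SVP, in electronic energy in the gas phase, raises the barrier, counted from the separated molecules, by 2.9 kcal/mol.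

Continuum solvent comes last. For the polar medium, at B3LYP-D3(BJ)/def2-SVP, in electronic energy, a conductor-like polarizable continuum model of acetonitrile in place of the gas phase raises the barrier, counted from the separated molecules, by 4.3 kcal/mol, and at B3LYP-D3(BJ)/def2-SVP, in electronic energy, the SMD (solvation model based on density) continuum model of acetonitrile in place of the gas phase raises the barrier, counted from the separated molecules, by 3.5 kcal/mol. For the other medium, at B3LYP-D3(BJ)/def2-SVP, in electronic energy, a conductor-like polarizable continuum model of toluene in place of the gas phase raises the barrier, counted from the separated molecules, by 2.2 kcal/mol, and at B3LYP-D3(BJ)/def2-SVP, in electronic energy, the SMD (solvation model based on density) continuum model of toluene in place of the gas phase raises the barrier, counted from the separated molecules, by 2.0 kcal/mol.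

What remains is where the step leads, the finished ring. The path ends with a -30.4 kcal/mol reaction energy between the minima at the two ends of the path, in electronic energy at ωB97M-V/def2-TZVP//B3LYP-D3(BJ)/def2-SVP in the gas phase. The same path shows a -24.6 kcal/mol reaction energy between the minima at the two ends of the path, in electronic energy at B3LYP-D3(BJ)/def2-SVP in the gas phase. The two sides also differ by a -38.4 kcal/mol reaction energy between the separate, relaxed molecules of the two sides, in electronic energy at ωB97M-V/def2-TZVP//B3LYP-D3(BJ)/def2-SVP in the gas phase. The blind forecast of -30.0 kcal/mol for the reaction energy in electronic energy between the separate, relaxed molecules of the two sides at ωB97M-V/def2-TZVP//B3LYP-D3(BJ)/def2-SVP in the gas phase turned out 8.4 kcal/mol too high.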